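I start with what is drawn. The reactant is `C/[CH:6]=[C:9](\O)[C:4](=[O:1])[O:8]N`. C4 is a carbonyl carbon: it carries O1 by a double bond and O8 by a single bond. O8 in turn carries an amino group. C9 sits next to C4, bears a hydroxyl group, and is double-bonded to C6. C6 holds a methyl group and one hydrogen. The product is `C[C@@H](ON)C(O)=C=O`.

Now the bonds. C6-O8 forms. C4-O8 breaks. C9-C6 drops to a single bond. C4-C9 rises to a double bond. O8 therefore moves from one end of the chain C4, C9, C6 to the other end, and it takes the amino group along. C6 ends up saturated, a stereocentre. The reacting atoms O8, C4, C9 and C6 form a ring of four atoms at the transition state. I commit to that as the frame of the problem.

What would one expect from the structures alone? The forecaster reasoned that a shift across so small a ring should give poor overlap and should be costly. It reasoned that the cumulated product should lie above the conjugated reactant, so the transition state would be late. The forecaster argued that the hydroxyl and methyl groups would feed electron density into the three-carbon fragment, so that positive charge arising there should be spread out. It thought that the aminooxy group could carry the negative charge on O8 as it leaves. From this the forecaster concluded that C4-O8 would change before C6-O8. It pictured a path that would run in two stages around a single saddle point.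

Now I walk the path. Two conventions come before anything else. For every energy, the level is B3LYP-D3(BJ)/def2-SVP in the gas phase and the energies are given in electronic energy, unless something else is named; a barrier is counted from the minimum at the reactant end of the path. For the bonds, bond orders are Wiberg bond orders in the IAO basis.

I look at the start of the stretch and ask where O8 stands relative to its two carbons. In the calculation, at 1% of the stretch of the path in which the bonds change the electronic energy at B3LYP-D3(BJ)/def2-SVP in the gas phase is 8.4 kcal/mol above the minimum at the reactant end of the path, with C6-O8 at 2.75 Å (bond order 0.01), C4-O8 at 1.38 Å (0.96).

Next I go beyond the top and look at the same two contacts of O8 again. There, at 75% of that stretch the energy is 63.1 kcal/mol, with C6-O8 at 1.81 Å (bond order 0.63), C4-O8 at 1.77 Å (0.43).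

Where is the top itself? The computed path says that the transition state lies at 69% of the stretch of the path in which the bonds change. On its position, the blind forecast that the transition state would be late does not hold: judged by how far the bond changes have come, the transition state is central.

Which of the two bonds to O8 moves when? I ask each one for its midpoint. For the new bond, C6-O8 is half changed at 70% of the stretch of the path in which the bonds change. For the old bond, C4-O8 is half changed at 70% of that stretch. Concerning the sequence, the blind forecast that C4-O8 would change before C6-O8 along the path does not hold: along the path C4-O8 and C6-O8 change together. The forecast that the path would run in two stages does not hold: the path runs in one stage.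

How high is the climb? The saddle point stands for a barrier of 65.9 kcal/mol in electronic energy above the minimum at the reactant end of the path at B3LYP-D3(BJ)/def2-SVP in the gas phase. A single-point energy on the same geometry yields a barrier of 67.5 kcal/mol in electronic energy above the minimum at the reactant end of the path at ωB97M-V/def2-TZVP//B3LYP-D3(BJ)/def2-SVP in the gas phase. As for the height, the blind forecast of 43.0 kcal/mol for the barrier in electronic energy above the minimum at the reactant end of the path at B3LYP-D3(BJ)/def2-SVP in the gas phase was 22.9 kcal/mol too low.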